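`[H]/N=[CH:2]/[O:8][C:5](=C)[N:4](C)O`

The bonds to be made and broken, N4-C2 on the one side and C2-O8 and N4-C5 on the other, stand in `[H]/N=[CH:2]/[O:8][C:5](=C)[N:4](C)O>>[H]/N=[CH:2]/[N:4](C)O.C=[C:5]=[O:8]`. A class here gathers steps in which the same bonds change; in this step a carbon-nitrogen bond forms, a carbon-nitrogen bond breaks, a carbon-oxygen bond breaks and a carbon-oxygen single bond becomes a double bond; its fellow members are steps that start from one molecule, from two public data sets, recomputed here. The class takes in which changing bonds share an atom and leaves out all else in a structure; in size the members go up to 10 non-hydrogen atoms.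

What is the starting molecule? It is one open-chain molecule in which O8 links two carbons, C2 and C5. No atom in it carries a formal charge, and none does in the two products.

What sits at these two carbons? C2 carries one hydrogen and a double bond to a nitrogen, and that nitrogen bears a hydrogen of its own. C5 carries a double bond to a terminal methylene carbon, and its third partner is N4.

What does N4 bear? Besides C5, it holds a methyl group and a hydroxyl group.

Where do the reacting atoms meet? At the saddle point C2, O8, C5 and N4 form a ring of four atoms.

What is new in the products? One molecule becomes two. In `[H]/N=[CH:2]/[N:4](C)O` the new N4-C2 bond links the nitrogen of the methyl and hydroxyl groups to the carbon of the carbon-nitrogen double bond. In the ketene `C=[C:5]=[O:8]`, C5-O8 rises to a double bond, and C5 now bears two double bonds, one to O8 and one to the methylene carbon.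

Geometries from B3LYP-D3(BJ)/def2-SVP; on them electronic energies in the gas phase, barriers from the minimum at the reactant end of the path. The barrier of this step: 37.6 kcal/mol at B3LYP-D3(BJ)/def2-SVP; 37.7 kcal/mol at ωB97M-V/def2-TZVP; the move, +0.1 kcal/mol. The class's own record, 128 steps computed alike: a median move of +1.0 kcal/mol, eight of ten from -1.4 kcal/mol to +4.9 kcal/mol: this step lies inside that span. A median move of +1.0 kcal/mol is less than the scatter around it: the allowance counts for more than the median; what carries over to a next step computed alike is the barrier at B3LYP-D3(BJ)/def2-SVP plus the class's median, with an allowance of 3.9 kcal/mol, as an estimate of the barrier at ωB97M-V/def2-TZVP: it held in eight of ten or more of these steps. Left as it stands, this step's 37.6 kcal/mol at B3LYP-D3(BJ)/def2-SVP lies 0.1 kcal/mol from its barrier at ωB97M-V/def2-TZVP; with the median added the sum reads 38.6 kcal/mol and misses by 0.9 kcal/mol: within the allowance; here the barrier at B3LYP-D3(BJ)/def2-SVP taken as it is lies nearer than the sum. The 128 steps counted include this step.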